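Which bonds have to be made and broken in `C[C:4](=[CH2:7])[CH-:8][N+:5]#[C:3]c1cccnc1>>C[C:4]1=[CH:8][N:5]=[C:3](c2cccnc2)[CH2:7]1`? C3-C7 forms and closes the new ring, and the drawing marks no bond as breaking outright. C4-C7 drops to a single bond, C8-C4 rises to a double bond, and C3-N5 goes from triple to double. The product `CC1=CN=C(c2cccnc2)C1` holds a five-membered ring with one nitrogen atom, beside the pyridine ring. The step drawn here, read from left to right, is a 1,5-electrocyclisation of a C-vinyl nitrile ylide.

What has to be known now? How high does the saddle point between these two structures stand, and what exactly does that height count? Each choice behind a figure needs stating before the figure is trusted.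

Unless something else is named, an energy here is an electronic energy at ωB97M-V/def2-TZVP on geometries from B3LYP-D3(BJ)/def2-SVP in the gas phase and a barrier is counted from the reactant at its lowest located minimum. On this footing the calculation arrives at a barrier that comes to 10.7 kcal/mol above the reactant at its lowest located minimum, in electronic energy at ωB97M-V/def2-TZVP//B3LYP-D3(BJ)/def2-SVP in the gas phase.

That figure treats the nuclei as motionless, and a sceptic asks what vibration does to it. Zero-point energy is the vibrational energy that a molecule retains even in its lowest quantum state. With this term in the count, the saddle point stands at a barrier that comes to 10.2 kcal/mol above the reactant at its lowest located minimum, in electronic energy with zero-point energy at ωB97M-V/def2-TZVP//B3LYP-D3(BJ)/def2-SVP in the gas phase. What about thermal terms? The next kind of energy brings a barrier that comes to 9.7 kcal/mol above the reactant at its lowest located minimum, in enthalpy at ωB97M-V/def2-TZVP//B3LYP-D3(BJ)/def2-SVP in the gas phase.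

Free energy is the quantity usually quoted, so it deserves its own check. Here the calculation has a barrier that comes to 11.3 kcal/mol above the reactant at its lowest located minimum, in free energy (harmonic, 1 atm) at ωB97M-V/def2-TZVP//B3LYP-D3(BJ)/def2-SVP in the gas phase. The treatment of the low modes is open to choice, and the alternative brings a barrier that comes to 10.8 kcal/mol above the reactant at its lowest located minimum, in free energy (low modes after Grimme, 1 atm) at ωB97M-V/def2-TZVP//B3LYP-D3(BJ)/def2-SVP in the gas phase. The standard state remains to be tested, with a barrier that comes to 11.3 kcal/mol above the reactant at its lowest located minimum, in free energy (harmonic, 1 M) at ωB97M-V/def2-TZVP//B3LYP-D3(BJ)/def2-SVP in the gas phase and a barrier that comes to 10.8 kcal/mol above the reactant at its lowest located minimum, in free energy (low modes after Grimme, 1 M) at ωB97M-V/def2-TZVP//B3LYP-D3(BJ)/def2-SVP in the gas phase.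

From where does the count start? The minimum at the reactant end of the path is a starting point of its own. Counted from there, the figure is a barrier that comes to 9.5 kcal/mol above the minimum at the reactant end of the path, in electronic energy at ωB97M-V/def2-TZVP//B3LYP-D3(BJ)/def2-SVP in the gas phase.

Where does the step lead? The path has a -50.9 kcal/mol reaction energy between the minima at the two ends of the path, in electronic energy at ωB97M-V/def2-TZVP//B3LYP-D3(BJ)/def2-SVP in the gas phase. The step shows a -43.9 kcal/mol reaction energy between the minima at the two ends of the path, in electronic energy at B3LYP-D3(BJ)/def2-SVP in the gas phase.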